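Read the left side of `COC(=O)[c:2]1[n:7][n:1][cH:11][n:6][n:9]1.CO[C:8]#[CH:4]>>COC(=O)[C@@:2]12[N:7]=[N:1][C@@H:11]([N:6]=[N:9]1)[CH:4]=[C:8]2OC` first. The ester group sits on C2 of the six-membered ring, and C2 has the nitrogens N7 and N9 as neighbours. Across the ring, C11 carries a hydrogen and stands between N1 and N6. In the alkyne, C8 bears the methoxy group and C4 bears a hydrogen.

The step drawn here, read from left to right, is a Diels-Alder reaction of an azine with an alkyne.

Which bonds change? Two bonds form: C2-C8 and C11-C4. On the right side, C2 is bonded to the ester carbon, N7, N9 and C8, and C11 is bonded to its hydrogen, N1, N6 and C4. C2-N7, C2-N9, N1-C11 and N6-C11 each drop to a single bond. N7-N1 and N9-N6 each rise to a double bond, and C8-C4 drops from a triple to a double bond. The methoxy group stays on C8, and the ester group stays on C2.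

Where do the structures of the calculation come from? The saddle point and the minima on both sides were optimised at B3LYP-D3(BJ)/def2-SVP, and every other level here is a single point on those geometries. Three questions are open. How high is the barrier on these structures, what does each other level give, and what does the dispersion term do to the barrier?

The setting, unless another is named: electronic energy, B3LYP-D3(BJ)/def2-SVP, the gas phase, with a barrier measured from the separated molecules. The climb from the two reactants to the saddle point comes out as a barrier of 5.4 kcal/mol in electronic energy above the separated molecules at B3LYP-D3(BJ)/def2-SVP in the gas phase. The single point with the dispersion term left out gives a barrier of 14.0 kcal/mol in electronic energy above the separated molecules at B3LYP/def2-SVP//B3LYP-D3(BJ)/def2-SVP in the gas phase. A second single point, with another functional and another basis set, stands at a barrier of 6.1 kcal/mol in electronic energy above the separated molecules at PBE0-D3(BJ)/def2-TZVP//B3LYP-D3(BJ)/def2-SVP in the gas phase.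

Now the reaction energies, in the same order of levels. The step comes out with a reaction energy of -49.7 kcal/mol in electronic energy between the separate, relaxed molecules of the two sides at B3LYP-D3(BJ)/def2-SVP in the gas phase. The single point with the dispersion term left out has a reaction energy of -41.4 kcal/mol in electronic energy between the separate, relaxed molecules of the two sides at B3LYP/def2-SVP//B3LYP-D3(BJ)/def2-SVP in the gas phase. The remaining single point returns a reaction energy of -54.9 kcal/mol in electronic energy between the separate, relaxed molecules of the two sides at PBE0-D3(BJ)/def2-TZVP//B3LYP-D3(BJ)/def2-SVP in the gas phase.

How large are the shifts of the barrier against the geometry's own level? At B3LYP-D3(BJ)/def2-SVP, in electronic energy, the D3(BJ) dispersion term lowers the barrier, counted from the separated molecules, by 8.6 kcal/mol. And for the last single point, with B3LYP-D3(BJ)/def2-SVP as the reference, PBE0-D3(BJ)/def2-TZVP//B3LYP-D3(BJ)/def2-SVP moves the barrier, counted from the separated molecules, by no more than 0.7 kcal/mol, in electronic energy in the gas phase: the two values count as about the same.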